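One drawn step stands at the start: `C=[C:3](N)/[N:1]=[C:9](/N)[N:7](C)C>>C=[C:3](N)[N:7](C)C.N[C:9]#[N:1]`. The forecaster thought of a four-center rearrangement at first sight of it.

What do the structures show? In the reactant, C3 carries a methylene end, an amino group and N1. N1 is double-bonded to C9, and C9 also carries an amino group and the dimethylamino nitrogen N7. In the products, N7 is bonded to C3, and the second product is `[N:1]#[C:9]N`, with a triple bond between C9 and N1. So one new bond, N7-C3, forms, while C3-N1 and N7-C9 break. The drawn double bond between N1 and C9 becomes the triple bond of the small product. At the transition state the reacting atoms C3, N1, C9 and N7 form a ring of four atoms.

How costly should such a shift be? The forecaster reasoned that the migrating nitrogen would have to bridge two carbons at once. It thought that the overlap of the orbitals would be poor in that arrangement. It judged four-center shifts of this kind to be expensive for that reason. The forecaster assumed that the substituents would help only a little.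

Where should the saddle point lie along the path? The forecaster reasoned that cyanamide would be a stable small molecule. It thought that the product with two amino substituents on C3 would be well stabilised too. It inferred that the energy change would be close to thermoneutral. The transition state should then lie roughly midway along the path.

How stretched should the bonds be at that point? The forecaster pictured a forming N7-C3 bond that would still be long. It expected the breaking N7-C9 bond to be stretched as well. It reasoned that in a four-center migration the old bond would be only partly loosened when the new contact was established.

Now to the calculation, whose saddle point has a single imaginary frequency of 474i cm-1. What does the new bond look like there? Beside N7-C3 at 1.42 Å at the product end of the path, the optimised structure has N7-C3 at 1.73 Å at the transition state. The forecast of 2.05 Å for N7-C3 was 0.32 Å too long.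

And the bond from N7 to C9? The computed path starts from N7-C9 at 1.38 Å at the reactant end of the path and reaches N7-C9 at 1.50 Å at the transition state. The forecast of 1.75 Å for N7-C9 was 0.25 Å too long.

The remaining breaking bond belongs in the same picture. The path takes it from C3-N1 at 1.39 Å at the reactant end of the path to C3-N1 at 1.94 Å at the transition state.

How far has each bond come? By bond order is meant the Wiberg bond order in the IAO basis, by charge the IAO charge. The ring at the saddle point holds a bond order of 0.63 for N7-C3 at the transition state and a bond order of 0.43 for C3-N1. Beside these stand a bond order of 0.84 for N7-C9 and a bond order of 1.95 for C9-N1. N7-C3 stands at 60% of its change in bond order, and C3-N1 stands at 61% of its change in bond order. N7-C9 stands at 27% of its change in bond order. On average the three forming and breaking bonds stand at 49% of their change in bond order. The saddle point carries a synchronicity of 0.78 at the transition state. The blind forecast that the transition state would be central holds: the saddle point is central.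

Which motion crosses the saddle? Of the stretching of the three forming and breaking bonds in the imaginary mode, C3-N1 makes up 61%. Of the stretching of the three forming and breaking bonds in the imaginary mode, N7-C3 makes up 34%. Of the stretching of the three forming and breaking bonds in the imaginary mode, N7-C9 makes up 6%.

What happens to the charge on the migrating nitrogen? The path pairs -0.19 e on N7 at the reactant end of the path with -0.05 e on N7 at the transition state.

How high is the climb? The level is B3LYP-D3(BJ)/def2-SVP in the gas phase and the energies are given in electronic energy, unless something else is named; a barrier is counted from the minimum at the reactant end of the path. Between the two ends, the calculation gives a reaction energy in electronic energy between the minima at the two ends of the path at B3LYP-D3(BJ)/def2-SVP in the gas phase that comes to 14.5 kcal/mol. At this level the step is more uphill than the nearly thermoneutral change that the forecaster expected. To reach the saddle point, the step has to cross a barrier in electronic energy above the minimum at the reactant end of the path at B3LYP-D3(BJ)/def2-SVP in the gas phase that comes to 77.7 kcal/mol. The blind forecast of 40.0 kcal/mol for the barrier in electronic energy above the minimum at the reactant end of the path at B3LYP-D3(BJ)/def2-SVP in the gas phase was 37.7 kcal/mol too low.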